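Start with the bonds that have to change, and read them off this step: `C[CH2:9][OH:4].C1CC([C:2](C2CC2)=[O:3])C1>>C[CH:9]=[O:4].C1CC([C@H:2](C2CC2)[OH:3])C1`. H9-C9 and O4-H4 must break, and H9-C2 and H4-O3 must form. So H9 goes from C9 of the alcohol to C2 of the carbonyl group, and H4 goes from O4 to O3. What happens to the heavy atoms? C9-O4 rises to a double bond, and C2-O3 drops to a single bond. The carbonyl partner carries a four-membered ring and a three-membered ring, and both rings stay as drawn. The step drawn here, read from left to right, is an uncatalysed transfer of two hydrogens from an alcohol to a carbonyl group.

Two questions are open for you now. How high is the saddle point between these two ends? And when you quote its height, which number do you mean?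

Let us fix the terms. Here the level is ωB97M-V/def2-TZVP//B3LYP-D3(BJ)/def2-SVP in the gas phase, energies are told in electronic energy and a barrier is measured from the separated molecules, save where something else is named. On that footing, the calculation arrives at a barrier that comes to 29.8 kcal/mol above the separated molecules, in electronic energy at ωB97M-V/def2-TZVP//B3LYP-D3(BJ)/def2-SVP in the gas phase.

Now add the vibrations, one term at a time. What happens with the zero-point term? You get a barrier that comes to 26.9 kcal/mol above the separated molecules, in electronic energy with zero-point energy at ωB97M-V/def2-TZVP//B3LYP-D3(BJ)/def2-SVP in the gas phase. And the next rung of the ladder? There the saddle point stands at a barrier that comes to 26.0 kcal/mol above the separated molecules, in enthalpy at ωB97M-V/def2-TZVP//B3LYP-D3(BJ)/def2-SVP in the gas phase.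

Go on to free energy, where every vibration is treated as harmonic. Here you read a barrier that comes to 40.0 kcal/mol above the separated molecules, in free energy (harmonic, 1 atm) at ωB97M-V/def2-TZVP//B3LYP-D3(BJ)/def2-SVP in the gas phase. What if you change the treatment of the low modes? Then the computed value is a barrier that comes to 40.1 kcal/mol above the separated molecules, in free energy (low modes after Grimme, 1 atm) at ωB97M-V/def2-TZVP//B3LYP-D3(BJ)/def2-SVP in the gas phase.

One choice remains for you, the standard state. The standard state names the reference pressure or concentration at which each species is counted when a free energy is quoted, and for dissolved species that reference is a concentration. Switch the harmonic treatment to that reference, and the saddle point stands at a barrier that comes to 38.1 kcal/mol above the separated molecules, in free energy (harmonic, 1 M) at ωB97M-V/def2-TZVP//B3LYP-D3(BJ)/def2-SVP in the gas phase. The same switch with the Grimme treatment brings a barrier that comes to 38.2 kcal/mol above the separated molecules, in free energy (low modes after Grimme, 1 M) at ωB97M-V/def2-TZVP//B3LYP-D3(BJ)/def2-SVP in the gas phase.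

Where does the step lead, then? The step has a 7.4 kcal/mol reaction energy between the minima at the two ends of the path, in electronic energy at B3LYP-D3(BJ)/def2-SVP in the gas phase. The path has a 6.6 kcal/mol reaction energy between the minima at the two ends of the path, in electronic energy at ωB97M-V/def2-TZVP//B3LYP-D3(BJ)/def2-SVP in the gas phase.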